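`O=C1CC/[N+:8](=[CH:4]\C2CC2)[N-:3]1.C[N:1]=[CH2:6]`

We have two bonds to make on this board, C4-C6 and N3-N1, and we write the step with its labels: `O=C1CC/[N+:8](=[CH:4]\C2CC2)[N-:3]1.C[N:1]=[CH2:6]>>C[N:1]1[N:3]2C(=O)CC[N:8]2[C@@H:4](C2CC2)[CH2:6]1`. The step drawn here, read from left to right, is a 1,3-dipolar cycloaddition of an azomethine imine to an imine. This way round is one of two ways in which these two partners could add; calculation alone does not settle which way such partners take in an experiment.

Let us read the structures slowly. The left partner is `O=C1CC/[N+:8](=[CH:4]\C2CC2)[N-:3]1`. Its ring has five atoms: a carbonyl carbon, two methylene carbons and two nitrogens. N8 carries the formal positive charge, N3 carries the formal negative charge, and the two are bonded to each other. N3 also holds the carbonyl carbon. N8 is double-bonded to C4, and C4 bears a cyclopropyl group and one hydrogen. So C4 and N3 are the two ends that take up new bonds, with N8 between them.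

The right partner is `C[N:1]=[CH2:6]`. N1 carries a methyl group and is double-bonded to C6, a methylene end. The new bonds pair the ends of one partner with the ends of the other: C4 goes to C6, and N3 goes to N1. C4-N8 drops to a single bond, and C6-N1 drops to a single bond. The formal charges on N3 and N8 are gone on the right of the arrow, where we find `C[N:1]1[N:3]2C(=O)CC[N:8]2[C@@H:4](C2CC2)[CH2:6]1`. Its new ring has five atoms and shares a nitrogen-nitrogen bond with the old ring. The atoms of that new ring are N1, N3, N8, C4 and C6. The methyl group stays on N1, and the cyclopropyl group stays on C4.

Now we need a common footing for the numbers. For the energies that come, the level is B3LYP-D3(BJ)/def2-SVP in the gas phase, the energies are given in electronic energy and a barrier is counted from the complex of the two partners, unless something else is named. For the bonds, the bond orders are of Wiberg's kind, in the IAO basis.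

We take up the pair C4-C6 and N3-N1 at a point on the path. At 30% of the stretch of the path in which the bonds change, the electronic energy at B3LYP-D3(BJ)/def2-SVP in the gas phase is 19.6 kcal/mol above the complex of the two partners, with C4-C6 at 1.95 Å (bond order 0.52), N3-N1 at 2.24 Å (0.29). Where does the transition state lie along that stretch? 30% of the stretch of the path in which the bonds change lies before the transition state. How does its place read by the bond orders? Early or late is judged here by the bond orders: on average the two forming bonds have come 41% of their way at the transition state (early under 40%, late over 60%), which makes it central; the place on the way, in per cent of the stretch, is a second measure. How high is the barrier? The calculation gives a 19.6 kcal/mol barrier at B3LYP-D3(BJ)/def2-SVP in the gas phase, in electronic energy, above the complex of the two partners. Beside it stands a 22.6 kcal/mol barrier at ωB97M-V/def2-TZVP//B3LYP-D3(BJ)/def2-SVP in the gas phase, in electronic energy, above the complex of the two partners.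

What are C4-C6 and N3-N1 like on the other side of the barrier? At 99% of the stretch of the path in which the bonds change, the electronic energy at B3LYP-D3(BJ)/def2-SVP in the gas phase is 0.2 kcal/mol below the complex of the two partners, with C4-C6 at 1.55 Å (bond order 0.96), N3-N1 at 1.49 Å (0.91). The path goes on beyond the point at 99% of that stretch: the energy there is still 4.3 kcal/mol above the minimum at the product end of the path. The step comes to a -4.5 kcal/mol reaction energy at B3LYP-D3(BJ)/def2-SVP in the gas phase, in electronic energy, between the minima at the two ends of the path.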